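One group separates the two reactions: the methylene carbon on the alkyne carries a trifluoromethoxy group in one member and a 3-furyl group in the other. The two alkynes are `C#CCOC(F)(F)F` and `C#CCc1ccoc1`, and both meet the same partner, `C=[N+](C)[N-]C(=O)C(F)(F)F`, which has a positive formal charge on one nitrogen, a negative formal charge on the other, a methyl group on the cationic nitrogen and a trifluoroacetyl group on the anionic one. With labels, the trifluoromethoxy reaction is `C[N+:5](=[CH2:2])[N-:7]C(=O)C(F)(F)F.FC(F)(F)OC[C:3]#[CH:4]>>C[N:5]1[CH2:2][C:3](COC(F)(F)F)=[CH:4][N:7]1C(=O)C(F)(F)F` and the 3-furyl reaction is `C[N+:5](=[CH2:2])[N-:7]C(=O)C(F)(F)F.c1cc(C[C:3]#[CH:4])co1>>C[N:5]1[CH2:2][C:3](Cc2ccoc2)=[CH:4][N:7]1C(=O)C(F)(F)F`. Two bonds form in each: C2-C3 joins the methylene end of the partner to the inner alkyne carbon, and N7-C4 joins the anionic nitrogen to the terminal alkyne carbon. C2-N5 drops to a single bond, and C3-C4 drops from a triple to a double bond. The product holds a five-membered ring with its two nitrogens adjacent. The varied group stands on neither C3 nor C4: one methylene carbon lies between it and C3, an atom that gains a bond.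

What does a change at that distance do to the barrier? How far has each new bond come at the transition state in either member, what charge sits on C3 and C4, and where does each step end?

Unless the sentence names something else, read every energy as electronic energy at ωB97M-V/def2-TZVP on geometries from B3LYP-D3(BJ)/def2-SVP in the gas phase and every barrier as measured from the separated molecules. For this pair of alkynes, from the trifluoromethoxy member to the 3-furyl member the barrier in electronic energy above the separated molecules at ωB97M-V/def2-TZVP//B3LYP-D3(BJ)/def2-SVP in the gas phase goes up by 1.7 kcal/mol, from 9.6 kcal/mol to 11.3 kcal/mol. Set beside it, the barrier in electronic energy above the separated molecules at B3LYP-D3(BJ)/def2-SVP in the gas phase for the 3-furyl member, 5.1 kcal/mol, is higher than that for the trifluoromethoxy member, 2.9 kcal/mol.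

Now the transition states. Charges are IAO charges and bond orders are Wiberg bond orders in the IAO basis, at B3LYP-D3(BJ)/def2-SVP. The transition state is early in both members. The varied group is attached through its methylene to C3, and C3 is one end of C2-C3. The question for that bond, and then for N7-C4 at the terminal carbon, is how far each has come. C2-C3 and N7-C4 are about equally far along at the transition state of the trifluoromethoxy member. Across the pair, the two members are about the same in the share of its change in bond order that C2-C3 has made, the share of its change in bond order that N7-C4 has made, the charge on C2 and the charge on N7, all at the transition state. Each path ends in the ring product, and the reaction energy in electronic energy between the separate, relaxed molecules of the two sides at ωB97M-V/def2-TZVP//B3LYP-D3(BJ)/def2-SVP in the gas phase for the 3-furyl member, -59.9 kcal/mol, is higher than that for the trifluoromethoxy member, -61.6 kcal/mol.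

That leaves the two alkyne carbons. C3 carries the chain with the varied group. At that atom, the charge on C3 at the transition state of the trifluoromethoxy member, -0.12 e, is more negative than that at the transition state of the 3-furyl member, -0.08 e. The terminal carbon C4 shows -0.14 e on C4 at the transition state of the trifluoromethoxy member beside -0.16 e on C4 at the transition state of the 3-furyl member. Does the charge on C3 go along with the barrier here? In this pair the lower barrier in electronic energy above the separated molecules at ωB97M-V/def2-TZVP//B3LYP-D3(BJ)/def2-SVP in the gas phase goes with the more negative charge on C3 at the transition state.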